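`c1ccc([C:7]2=[N:5][C@@H:8](c3ccco3)[CH2:1]2)cc1>>c1ccc([C:7](/[N:5]=[CH:8]\c2ccco2)=[CH2:1])cc1`

`c1ccc([C:7]2=[N:5][C@H:8](C3CC3)[CH2:1]2)cc1>>c1ccc([C:7](/[N:5]=[CH:8]\C2CC2)=[CH2:1])cc1`

Read from left to right, both reactions drawn here are of one class: each is a four-electron ring opening of a 1-azetine.

What stays the same in both reactions is the ring and everything on it except one group. Each starting material is an azetine, a four-membered ring of one nitrogen and three carbons with one carbon-nitrogen double bond inside it. Going round the ring, C7 is double-bonded to N5, N5 is joined to C8, C8 to C1, and C1 back to C7. C7 carries a phenyl group, C1 is a methylene, and C8 carries one hydrogen and the group that varies.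

In both reactions the bond that breaks is C1-C8, and no new bond forms between atoms that were unconnected. C1-C7 rises to a double bond, N5-C8 rises to a double bond, and C7-N5 drops to a single bond.

The one change lies in the group on C8. In the 2-furyl member that group is a furan ring, five atoms with one oxygen, bound through the carbon next to the oxygen. In the cyclopropyl member it is a three-membered ring of carbons. Either way the group sits directly on C8, one of the two atoms of the bond that breaks.

Each product is an open chain running C1, C7, N5, C8, with C1 as a methylene end, the phenyl group on C7, and the varied group on C8, the carbon of the new carbon-nitrogen double bond.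

The geometries come from B3LYP-D3(BJ)/def2-SVP for both levels; a gap is called only where it is larger than 1.0 kcal/mol; either member's barrier starts from the reactant at its lowest located minimum; the barriers are given in electronic energy, in the gas phase.

The barriers at B3LYP/def2-SVP are 36.1 kcal/mol for the 2-furyl member and 37.6 kcal/mol for the cyclopropyl member; the gap is 1.5 kcal/mol, and the lower barrier is the 2-furyl member's.

At B3LYP-D3(BJ)/def2-SVP the barrier is 34.5 kcal/mol for the 2-furyl member and 36.6 kcal/mol for the cyclopropyl member; the 2-furyl member's is the lower by 2.1 kcal/mol.

The barriers move by -1.6 kcal/mol for the 2-furyl member and by -1.0 kcal/mol for the cyclopropyl member between B3LYP/def2-SVP and B3LYP-D3(BJ)/def2-SVP; the cyclopropyl member's barrier less the 2-furyl member's makes a gap of +1.5 kcal/mol before the change and of +2.1 kcal/mol after, a move of 0.6 kcal/mol.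

Across 399 counted pairs of 336 reactions in this class, a gap moves by 0.2 kcal/mol in the median where a barrier moves by 0.3 kcal/mol (sizes alone), and by 0.8 kcal/mol or less in eight pairs of ten; of the 266 pairs whose gap is called at B3LYP/def2-SVP, the order at B3LYP-D3(BJ)/def2-SVP is the same in 254, the reverse in none and too close to call in 12; this pair is one of those counted.

If a further pair of this class is in question, the gap at B3LYP-D3(BJ)/def2-SVP is usually found within 0.8 kcal/mol of the gap at B3LYP/def2-SVP; against a gap's 0.2 kcal/mol, a barrier's own median move is 0.3 kcal/mol: more, but not twice as much; the 0.8 kcal/mol comes from the spread of the gaps' moves and says nothing of the error of either level.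

This pair's gap moves by 0.6 kcal/mol, within the allowance of 0.8 kcal/mol; the order of the two holds, with the 2-furyl member the lower at B3LYP/def2-SVP as at B3LYP-D3(BJ)/def2-SVP.

How often such an estimate holds was counted on some computed cases of the class; for further cases it may hold less often.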